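Two bonds have to be made or broken in `CC(=O)OC[N+:7]([B-:9](F)(F)[CH2:8][CH:1]=[CH2:6])=[CH2:3]>>CC(=O)OC[N:7]([B:9](F)F)[CH2:3][CH2:6][CH:1]=[CH2:8]`: C6-C3 forms and C8-B9 breaks.

As drawn, from left to right, this step is a transfer of the allyl group from boron to the imine carbon within the adduct of an allylborane with an imine, over a ring of six, giving an aminoborane.

Read the left side as any drawing is read. B9 carries two fluorines and the allyl chain through C8, and it is bonded to N7. Boron has a formal negative charge and N7 a formal positive charge. N7 also carries the arm with the acetate ester and is double-bonded to C3. The allyl chain runs C8, C1, C6, with its double bond between C1 and C6. So the terminal carbon C6 is the one that reaches C3, while boron lets go of C8, the carbon attached to it. On the right side C1-C8 rises to a double bond, C6-C1 drops to a single bond and N7-C3 drops to a single bond. Both formal charges are gone, and boron keeps its two fluorines. At the saddle point the six atoms C6, C1, C8, B9, N7 and C3 lie roughly as in the boat form of cyclohexane.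

A synthetic chemist now asks for one number, and that raises several questions. How high is the barrier? From which point is it counted? How does it move with the method? What does a solvent do to it?

To keep the count straight, unless something else is named, barriers are counted from the reactant at its lowest located minimum and given in electronic energy, in the gas phase, at ωB97M-V/def2-TZVP//B3LYP-D3(BJ)/def2-SVP. The step needs a barrier of 13.7 kcal/mol in electronic energy above the reactant at its lowest located minimum at ωB97M-V/def2-TZVP//B3LYP-D3(BJ)/def2-SVP in the gas phase. The reactant here is a single molecule. A second starting point is on hand in the path's own end, and there the calculation has a barrier of 13.7 kcal/mol in electronic energy above the minimum at the reactant end of the path at ωB97M-V/def2-TZVP//B3LYP-D3(BJ)/def2-SVP in the gas phase.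

Now keep the structures and change the method. On the geometries optimised at B3LYP-D3(BJ)/def2-SVP, the saddle point's and those of the minima on both sides, the barrier in electronic energy above the reactant at its lowest located minimum in the gas phase comes to 10.0 kcal/mol at B3LYP-D3(BJ)/def2-SVP, 8.4 kcal/mol at PBE0-D3(BJ)/def2-SVP, 13.2 kcal/mol at ωB97X-D/def2-TZVP and 13.7 kcal/mol at ωB97M-V/def2-TZVP. Two of these swaps can also be read as shifts. In electronic energy in the gas phase, the change from B3LYP-D3(BJ)/def2-SVP to PBE0-D3(BJ)/def2-SVP//B3LYP-D3(BJ)/def2-SVP lowers the barrier, counted from the reactant at its lowest located minimum, by 1.6 kcal/mol. For the second swap, in electronic energy in the gas phase, the change from B3LYP-D3(BJ)/def2-SVP to ωB97X-D/def2-TZVP//B3LYP-D3(BJ)/def2-SVP raises the barrier, counted from the reactant at its lowest located minimum, by 3.2 kcal/mol.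

Last, the molecule goes into a model solvent. At B3LYP-D3(BJ)/def2-SVP, in electronic energy, a conductor-like polarizable continuum model of acetonitrile in place of the gas phase raises the barrier, counted from the reactant at its lowest located minimum, by 3.4 kcal/mol, and at B3LYP-D3(BJ)/def2-SVP, in electronic energy, the SMD (solvation model based on density) continuum model of acetonitrile in place of the gas phase raises the barrier, counted from the reactant at its lowest located minimum, by 3.5 kcal/mol. The other solvent gets both treatments too: at B3LYP-D3(BJ)/def2-SVP, in electronic energy, a conductor-like polarizable continuum model of toluene in place of the gas phase raises the barrier, counted from the reactant at its lowest located minimum, by 1.9 kcal/mol, and at B3LYP-D3(BJ)/def2-SVP, in electronic energy, the SMD (solvation model based on density) continuum model of toluene in place of the gas phase raises the barrier, counted from the reactant at its lowest located minimum, by 1.7 kcal/mol.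

Where does the step lead? It ends with a reaction energy of -28.9 kcal/mol in electronic energy between the minima at the two ends of the path at B3LYP-D3(BJ)/def2-SVP in the gas phase. The calculation also gives a reaction energy of -29.7 kcal/mol in electronic energy between the minima at the two ends of the path at ωB97M-V/def2-TZVP//B3LYP-D3(BJ)/def2-SVP in the gas phase.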